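`COC(=O)[C:8]#[N+:7][N-:3]C.C=[C:1]=[CH2:4]`

The ester group sits on C8 and a methyl group sits on N3, with N7 between them carrying the positive formal charge and N3 the negative one. The other partner is allene, with C1 at its centre, C4 as one bare methylene end and no substituents at all. Drawn out: `COC(=O)[C:8]#[N+:7][N-:3]C.C=[C:1]=[CH2:4]>>C=[C:1]1[N:3](C)[N:7]=[C:8](C(=O)OC)[CH2:4]1`. C8-C4 and N3-C1 are the new bonds, C8-N7 drops from a triple to a double bond, and C4-C1 drops to a single bond. The product has a ring of five atoms, and the remaining methylene stays outside the ring on C1. As drawn, from left to right, this step is a 1,3-dipolar cycloaddition of a nitrile imine to an alkene.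

What can be guessed from those drawings alone? The forecaster reasoned that the linear array of the dipole should be high in energy and bend easily. It reasoned that the ester group should make C8 a good acceptor for the terminal methylene. Allene was thought to be a somewhat better partner than ethylene. The forecaster concluded that the barrier should stay close to those of alkyl-substituted nitrile imines with simple alkenes. The forecaster also reasoned that the step should release energy because two pi bonds would become two sigma bonds.

Now the saddle point itself. The level is ωB97M-V/def2-TZVP//B3LYP-D3(BJ)/def2-SVP in the gas phase and the energies are given in electronic energy, unless something else is named; a barrier is counted from the separated molecules. The calculation gives a barrier of 9.9 kcal/mol in electronic energy above the separated molecules at ωB97M-V/def2-TZVP//B3LYP-D3(BJ)/def2-SVP in the gas phase. The blind forecast of 9.0 kcal/mol for the barrier in electronic energy above the separated molecules at ωB97M-V/def2-TZVP//B3LYP-D3(BJ)/def2-SVP in the gas phase came out 0.9 kcal/mol too low, which counts as a hit.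

Same saddle point, other kinds of energy. Zero-point energy comes next, with a barrier of 11.1 kcal/mol in electronic energy with zero-point energy above the separated molecules at ωB97M-V/def2-TZVP//B3LYP-D3(BJ)/def2-SVP in the gas phase. The enthalpy of activation is the heat content of the saddle point minus that of the starting molecules, which puts thermal and pressure-volume terms on top of the zero-point energy. Enthalpy then brings a barrier of 10.4 kcal/mol in enthalpy above the separated molecules at ωB97M-V/def2-TZVP//B3LYP-D3(BJ)/def2-SVP in the gas phase. Free energy brings a barrier of 22.3 kcal/mol in free energy (harmonic, 1 atm) above the separated molecules at ωB97M-V/def2-TZVP//B3LYP-D3(BJ)/def2-SVP in the gas phase. Treating the low modes after Grimme gives a barrier of 22.7 kcal/mol in free energy (low modes after Grimme, 1 atm) above the separated molecules at ωB97M-V/def2-TZVP//B3LYP-D3(BJ)/def2-SVP in the gas phase. Changing the standard state gives a barrier of 20.4 kcal/mol in free energy (harmonic, 1 M) above the separated molecules at ωB97M-V/def2-TZVP//B3LYP-D3(BJ)/def2-SVP in the gas phase. With both changes in place, the saddle point stands at a barrier of 20.8 kcal/mol in free energy (low modes after Grimme, 1 M) above the separated molecules at ωB97M-V/def2-TZVP//B3LYP-D3(BJ)/def2-SVP in the gas phase.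

So far the zero has been the separated molecules. The partners also form a complex, and that minimum at the reactant end of the path is a second place to start. From there the saddle point stands at a barrier of 16.0 kcal/mol in electronic energy above the complex of the two partners at ωB97M-V/def2-TZVP//B3LYP-D3(BJ)/def2-SVP in the gas phase. The same start in free energy carries a barrier of 17.5 kcal/mol in free energy (harmonic, 1 atm) above the complex of the two partners at ωB97M-V/def2-TZVP//B3LYP-D3(BJ)/def2-SVP in the gas phase.

How far apart do the two zeros lie? Counted from the complex of the two partners the barrier in electronic energy at B3LYP-D3(BJ)/def2-SVP in the gas phase is 8.1 kcal/mol higher than counted from the separated molecules. Keep basis-set superposition in mind: with a double-zeta basis, partners that sit close use each other's basis functions, so the complex and the saddle point both come out a few kcal/mol too low relative to the separated molecules.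

Now where the step leads. The step shows a -77.7 kcal/mol reaction energy in electronic energy between the minima at the two ends of the path at B3LYP-D3(BJ)/def2-SVP in the gas phase. The same path has a -81.6 kcal/mol reaction energy in electronic energy between the minima at the two ends of the path at ωB97M-V/def2-TZVP//B3LYP-D3(BJ)/def2-SVP in the gas phase. The molecules show a -88.7 kcal/mol reaction energy in electronic energy between the separate, relaxed molecules of the two sides at ωB97M-V/def2-TZVP//B3LYP-D3(BJ)/def2-SVP in the gas phase. As for the end of the path, the blind forecast of -47.0 kcal/mol for the reaction energy in electronic energy between the separate, relaxed molecules of the two sides at ωB97M-V/def2-TZVP//B3LYP-D3(BJ)/def2-SVP in the gas phase came out 41.7 kcal/mol too high.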